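`COC(=O)C[C:9]#[N+:8][S-:1].C[C:3]#[C:6]C(F)(F)F>>COC(=O)C[c:9]1[n:8][s:1][c:3](C)[c:6]1C(F)(F)F`

`Fc1c(F)c(F)c([C:9]#[N+:8][S-:1])c(F)c1F.C[C:3]#[C:6]C(F)(F)F>>C[c:3]1[s:1][n:8][c:9](-c2c(F)c(F)c(F)c(F)c2F)[c:6]1C(F)(F)F`

The pair shown is made of two reactions of a single class: each time, from left to right as drawn, a 1,3-dipolar cycloaddition of a nitrile sulfide to an alkyne.

Same in both reactions: the alkyne, with a methyl group on C3 and a trifluoromethyl group on C6, and the nitrile sulfide unit, with S1 on N8 and N8 on C9, N8 formally positive and S1 formally negative. Left-hand side, each time: those two units as separate molecules. Right-hand side, each time: one neutral molecule built on a five-membered ring, running S1, N8, C9, C6, C3 and back to S1.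

New on the right: two bonds, C9-C6 and S1-C3. Nothing between the labelled atoms breaks as drawn. C9-N8 and C6-C3 are triple bonds on the left and ring bonds on the right. The two formal charges are gone.

The one changed group sits on C9, an atom whose bonds change, on both sides of the arrow. In the (methoxycarbonyl)methyl member, a methylene carbon is bonded to C9 and carries the methyl ester, which puts the ester carbon one atom out from C9. In the pentafluorophenyl member, a six-membered carbon ring is bonded directly to C9, and each of its other five ring carbons carries a fluorine. On the right, the group stands on the ring, next to C6 and N8.

Which member has the lower, that is the more negative, reaction energy is said only for differences above 1.0 kcal/mol; both reaction energies are defined alike: the difference between the separate, relaxed molecules of the two sides, with the left-hand side subtracted; neither the kind of energy nor the level changes: each number is an electronic reaction energy at B3LYP-D3(BJ)/def2-SVP; reactants and products keep their gas-phase structures, and the solvent model is applied to these in a single-point calculation.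

The (methoxycarbonyl)methyl member's reaction energy in the gas phase amounts to -86.3 kcal/mol, the pentafluorophenyl member's to -81.6 kcal/mol; the two differ by 4.7 kcal/mol, with the (methoxycarbonyl)methyl member the lower.

The reaction energies in a conductor-like polarizable continuum model of acetonitrile are -81.3 kcal/mol (the (methoxycarbonyl)methyl member) and -79.5 kcal/mol (the pentafluorophenyl member); the (methoxycarbonyl)methyl member's reaction energy is the lower of the two, by 1.8 kcal/mol.

The difference, the pentafluorophenyl member's reaction energy less the (methoxycarbonyl)methyl member's, is what a formal exchange would cost or give: the pentafluorophenyl member's reaction forwards together with the (methoxycarbonyl)methyl member's backwards.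

The (methoxycarbonyl)methyl member's reaction energy shifts by +5.0 kcal/mol between the gas phase and the conductor-like model of acetonitrile; the pentafluorophenyl member's shifts by +2.1 kcal/mol; the difference was +4.7 kcal/mol and becomes +1.8 kcal/mol: a change of 2.9 kcal/mol.

For 434 counted pairs from 325 reactions of the class, the median sizes are 3.4 kcal/mol for the shift of a reaction energy and 0.4 kcal/mol for the change of a difference; in eight pairs out of ten the change stays at 0.9 kcal/mol or less; for the 229 pairs that can be ranked in the gas phase, the ranking in the conductor-like model of acetonitrile is the same in 196, reversed in 6 and too close to call in 27; this pair was itself counted for the class.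

For one more pair from the class, take the difference as it stands in the gas phase and use that value in the conductor-like model of acetonitrile: eight pairs out of ten stay within 0.9 kcal/mol; of the 229 ranked pairs the ranking survives in 196; single reaction energies are shifted at least twice as much, 3.4 kcal/mol against 0.4 kcal/mol in the median; what is measured is the change of medium, not the error of the continuum model.

The rule, applied to this pair, misses by 2.9 kcal/mol, outside the 0.9 kcal/mol allowed; the ranking is the same both times: the (methoxycarbonyl)methyl member lies lower in the gas phase and in the conductor-like model of acetonitrile.

How often such an estimate holds was counted on some computed cases of the class; for further cases it may hold less often.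

On the same geometries the more reliable ωB97M-V/def2-TZVP gives gas-phase reaction energies of -91.7 kcal/mol for the (methoxycarbonyl)methyl member and -91.0 kcal/mol for the pentafluorophenyl member. By those values the two reaction energies are too close to rank. In acetonitrile, by the same solvent shifts as above, they become -86.7 kcal/mol for the (methoxycarbonyl)methyl member and -88.9 kcal/mol for the pentafluorophenyl member, so there the pentafluorophenyl member has the lower reaction energy, the reverse of the order found above.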